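The forecaster had the drawings in front of it, the bonds that change, the level and the medium, and it had no number of the calculation: no energy, no length, no bond order. That is the position of a chemist looking at a new pair of starting materials before any work begins. The reaction as drawn is `Cl/[CH:8]=[CH:9]/[CH:4]=[CH2:1].Fc1cccc(C[CH:6]=[O:7])c1>>Fc1cccc(C[C@H:6]2[C@@H:8](Cl)[CH:9]=[CH:4][CH2:1][O:7]2)c1`. As drawn, from left to right, this step is a hetero-Diels-Alder reaction of a diene with a heterodienophile. Partner A is `[CH2:1]=[CH:4]/[CH:9]=[CH:8]/Cl`, which bears C1, C4, C8 and C9, and partner B is `[O:7]=[CH:6]Cc1cccc(F)c1`, which bears C6 and O7.

Reading the drawing, C8 carries the chlorine at one end of the diene chain, and C1 is the methylene end at the other. C6 is the aldehyde carbon, and a methylene group links it to the benzene ring that carries the fluorine. The bond C8-C6 forms and the bond C1-O7 forms, and these two closures give a six-membered ring holding one oxygen. C8-C9 drops to a single bond, C4-C1 drops to a single bond, and C6-O7 drops to a single bond. C9-C4 rises to a double bond.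

The forecaster reasoned that a neutral aldehyde would be a poor partner for a diene. It thought the chlorine would change the diene only mildly. The orbital match should therefore be weak, and the barrier should be high. The forecaster assumed that bringing two molecules together would add a further cost in free energy on top of the electronic barrier. The forecaster argued that the carbon-carbon bond should stand at a tighter distance, since the electrophilic carbonyl carbon would meet the chlorine-bearing end there. The carbon-oxygen bond should stay looser at the transition state. The transition state as a whole should be central.

Now the computed path. In the calculation, the path has a single stage. Start with the new bond on the chlorine-bearing carbon: the computed path has C8-C6 measuring 1.54 Å at the product end of the path and C8-C6 measuring 2.08 Å at the transition state. The forecast of 2.05 Å for C8-C6 came out 0.03 Å too short, which counts as a hit. The other closure is the one at oxygen. Along that bond the optimised structures give C1-O7 measuring 1.42 Å at the product end of the path and C1-O7 measuring 1.99 Å at the transition state. The forecast of 2.35 Å for C1-O7 came out 0.36 Å too long.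

How far has the bonding changed at that point? By bond order is meant the Wiberg bond order in the IAO basis, by charge the IAO charge, at B3LYP-D3(BJ)/def2-SVP. Within the four carbons of partner A, the transition state shows C9-C4 with a bond order of 1.43 at the transition state, C8-C9 with a bond order of 1.38 and C4-C1 with a bond order of 1.45. The carbonyl group of partner B stands with C6-O7 with a bond order of 1.44. The two new bonds appear with C8-C6 with a bond order of 0.45 and C1-O7 with a bond order of 0.37. C8-C6 stands at 46% of its change in bond order, and C1-O7 stands at 39% of its change in bond order. The two forming bonds have made 42% of their change in bond order on average. Concerning the look of the transition state, the blind forecast that the transition state would be central holds: the transition state is central.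

Now the cost of the step. Unless something else is named, barriers are counted from the separated molecules and given in free energy (low modes after Grimme, 1 M), in the gas phase, at ωB97M-V/def2-TZVP//B3LYP-D3(BJ)/def2-SVP. Reaching the transition state costs each partner energy, and the electronic distortion energy of partner A at B3LYP-D3(BJ)/def2-SVP in the gas phase, 27.9 kcal/mol, is larger than that of partner B, 13.7 kcal/mol. The 27.9 kcal/mol of electronic energy to distort partner A, the 13.7 kcal/mol of electronic energy to distort partner B and the electronic interaction energy of -25.6 kcal/mol between them add up to the barrier of 16.0 kcal/mol in electronic energy above the separated molecules at B3LYP-D3(BJ)/def2-SVP in the gas phase. The whole step, from starting molecules to finished ring, comes out at a reaction energy of -10.4 kcal/mol in free energy (low modes after Grimme, 1 M) between the separate, relaxed molecules of the two sides at ωB97M-V/def2-TZVP//B3LYP-D3(BJ)/def2-SVP in the gas phase. What of a medium around the molecules? At B3LYP-D3(BJ)/def2-SVP, in electronic energy, the SMD (solvation model based on density) continuum model of toluene in place of the gas phase raises the barrier, counted from the separated molecules, by 1.9 kcal/mol. At B3LYP-D3(BJ)/def2-SVP, in electronic energy, the SMD (solvation model based on density) continuum model of acetonitrile in place of the gas phase raises the barrier, counted from the separated molecules, by 2.4 kcal/mol.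

Last comes the barrier in free energy. Level after level on the same structures (the saddle point and the minima on both sides, from B3LYP-D3(BJ)/def2-SVP), the barrier in free energy (low modes after Grimme, 1 M) above the separated molecules in the gas phase reads 31.6 kcal/mol at B3LYP-D3(BJ)/def2-SVP, 44.8 kcal/mol at B3LYP/6-31G(d), 35.8 kcal/mol at ωB97X-D/def2-SVP, 41.1 kcal/mol at ωB97X-D/def2-TZVP and 39.1 kcal/mol at ωB97M-V/def2-TZVP. The blind forecast of 34.0 kcal/mol for the barrier in free energy (low modes after Grimme, 1 M) above the separated molecules at ωB97M-V/def2-TZVP//B3LYP-D3(BJ)/def2-SVP in the gas phase came out 5.1 kcal/mol too low.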